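Student: When somebody quotes "the barrier" of a step, which number is meant, given that one saddle point can carry several?

Tutor: Let us take one step and start from its structures. In `C[N:1]=[N+:8]=[N-:2].CS(=O)(=O)[C:9]#[N:4]>>CS(=O)(=O)[c:9]1[n:1](C)[n:8][n:2][n:4]1`, N1 bears a methyl group and is bonded to N8, which in turn is bonded to the terminal N2. N8 carries a formal positive charge and N2 a formal negative one. In the other partner, C9 bears the methylsulfonyl group and is triple-bonded to N4. As drawn, from left to right, this step is a 1,3-dipolar cycloaddition of an organic azide to a nitrile. Two bonds form: N1-C9 and N2-N4.

Now the questions. How high does the saddle point stand? From which starting point is that height counted? What becomes of the number when the energy comes from another level?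

For all that comes now, energies are given in electronic energy at ωB97M-V/def2-TZVP//B3LYP-D3(BJ)/def2-SVP in the gas phase, unless something else is named, and a barrier is counted from the separated molecules. On that convention the step has a 14.1 kcal/mol barrier in electronic energy above the separated molecules at ωB97M-V/def2-TZVP//B3LYP-D3(BJ)/def2-SVP in the gas phase.

The separated molecules are one starting point. The two partners can also sit together as a complex, the minimum at the reactant end of the path, and that minimum is a starting point of its own. The same saddle point also carries a 19.1 kcal/mol barrier in electronic energy above the complex of the two partners at ωB97M-V/def2-TZVP//B3LYP-D3(BJ)/def2-SVP in the gas phase. Both figures describe one structure; the zero is what differs.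

The distance between these two zeros can be read at the level of the geometries as well: counted from the complex of the two partners the barrier in electronic energy at B3LYP-D3(BJ)/def2-SVP in the gas phase is 8.6 kcal/mol higher than counted from the separated molecules. One caution: in a basis of this size each partner borrows the other's basis functions once the two are close, which lowers the complex and the transition state by a few kcal/mol against the separated molecules (basis-set superposition).

Next, keep every structure as it stands and change only the method that supplies the energy. On the geometries optimised at B3LYP-D3(BJ)/def2-SVP, the saddle point's and those of the minima on both sides, the barrier in electronic energy above the separated molecules in the gas phase comes to 6.2 kcal/mol at B3LYP-D3(BJ)/def2-SVP, 10.7 kcal/mol at M06-2X/6-31G(d), 16.6 kcal/mol at ωB97X-D/def2-TZVP and 14.1 kcal/mol at ωB97M-V/def2-TZVP. Set against the geometry's own level, the shifts are these two: in electronic energy in the gas phase, the change from B3LYP-D3(BJ)/def2-SVP to M06-2X/6-31G(d)//B3LYP-D3(BJ)/def2-SVP raises the barrier, counted from the separated molecules, by 4.5 kcal/mol. In the same way, in electronic energy in the gas phase, the change from B3LYP-D3(BJ)/def2-SVP to ωB97X-D/def2-TZVP//B3LYP-D3(BJ)/def2-SVP raises the barrier, counted from the separated molecules, by 10.4 kcal/mol.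

Where does the step lead? The product `Cn1nnnc1S(C)(=O)=O` holds a five-membered ring of four nitrogens and one carbon. The step shows a reaction energy of -35.1 kcal/mol in electronic energy between the minima at the two ends of the path at B3LYP-D3(BJ)/def2-SVP in the gas phase. The same step has a reaction energy of -38.4 kcal/mol in electronic energy between the minima at the two ends of the path at ωB97M-V/def2-TZVP//B3LYP-D3(BJ)/def2-SVP in the gas phase.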